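Look at the reacting atoms in `Fc1c(F)c(F)c([N:5]=[N+:2]=[N-:8])c(F)c1F.C[C:3](C)=[CH:7]CC#N>>C[C:3]1(C)[N:5](c2c(F)c(F)c(F)c(F)c2F)[N:2]=[N:8][C@@H:7]1CC#N`. N5 is the azide nitrogen bonded to the benzene ring, and that ring carries five fluorine atoms. N2 is the central azide nitrogen and N8 the terminal one. On the alkene, C3 carries two methyl groups, and C7 carries one hydrogen and a methylene group that ends in the cyano group.

As drawn, from left to right, this step is a 1,3-dipolar cycloaddition of an azide to an alkene.

Which bonds change as drawn? N5-C3 is a new bond, and it joins the nitrogen bearing the ring to the carbon with the two methyl groups. N8-C7 is the other new bond, and it joins the terminal nitrogen to the carbon with the hydrogen. C3-C7 drops to a single bond, and N5-N2 drops to a single bond. In the calculation, the reacting atoms form a ring of five atoms at the saddle point.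

Where was that saddle point found? It was optimised at B3LYP-D3(BJ)/def2-SVP, and so were the minima on both sides; every other level named below is a single point on those geometries. That leaves two open questions. What does each of the other levels do to the barrier? And what barrier and what reaction energy stand at each level?

Here the level is B3LYP-D3(BJ)/def2-SVP in the gas phase, energies are told in electronic energy and a barrier is measured from the separated molecules, save where something else is named.

What does B3LYP/6-31G(d) do to this saddle point? Set against B3LYP-D3(BJ)/def2-SVP, B3LYP/6-31G(d)//B3LYP-D3(BJ)/def2-SVP raises the barrier, counted from the separated molecules, by 10.8 kcal/mol; both barriers are in electronic energy in the gas phase.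

Now M06-2X/def2-TZVP, again a single point: what becomes of the barrier? Set against B3LYP-D3(BJ)/def2-SVP, M06-2X/def2-TZVP//B3LYP-D3(BJ)/def2-SVP raises the barrier, counted from the separated molecules, by 10.7 kcal/mol; both barriers are in electronic energy in the gas phase.

And what of ωB97X-D/6-311+G(d,p), the third single point? Set against B3LYP-D3(BJ)/def2-SVP, ωB97X-D/6-311+G(d,p)//B3LYP-D3(BJ)/def2-SVP raises the barrier, counted from the separated molecules, by 6.8 kcal/mol; both barriers are in electronic energy in the gas phase.

With the shifts told, the barriers themselves can stand in a row, in the same order of levels, starting from the level where the geometries were found. With the saddle point and the minima on both sides kept as optimised at B3LYP-D3(BJ)/def2-SVP, the barrier in electronic energy above the separated molecules in the gas phase comes to 8.5 kcal/mol at B3LYP-D3(BJ)/def2-SVP, 19.3 kcal/mol at B3LYP/6-31G(d), 19.2 kcal/mol at M06-2X/def2-TZVP and 15.3 kcal/mol at ωB97X-D/6-311+G(d,p).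

One question remains: what does each level give for the whole step, from the azide and the alkene to the ring product? The level of the geometries gives a -30.1 kcal/mol reaction energy in electronic energy between the separate, relaxed molecules of the two sides at B3LYP-D3(BJ)/def2-SVP in the gas phase. The first single point brings a -20.6 kcal/mol reaction energy in electronic energy between the separate, relaxed molecules of the two sides at B3LYP/6-31G(d)//B3LYP-D3(BJ)/def2-SVP in the gas phase. The second single point brings a -29.8 kcal/mol reaction energy in electronic energy between the separate, relaxed molecules of the two sides at M06-2X/def2-TZVP//B3LYP-D3(BJ)/def2-SVP in the gas phase. The third brings a -35.1 kcal/mol reaction energy in electronic energy between the separate, relaxed molecules of the two sides at ωB97X-D/6-311+G(d,p)//B3LYP-D3(BJ)/def2-SVP in the gas phase.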